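Look at the drawing with me, `N#CC[N:8]=[N+:1]=[N-:5].c1ccc(C[C:7]#[CH:6])nc1>>N#CC[n:8]1[n:1][n:5][cH:6][c:7]1Cc1ccccn1`, and begin with the groups on and next to the reacting atoms: N8 carries a methylene carbon that bears a cyano group, C7 carries a methylene carbon joined to a pyridine ring, and C6 carries a hydrogen. The step drawn here, read from left to right, is a 1,3-dipolar cycloaddition of an azide to an alkyne. What are the two molecules? On the left stands `N#CC[N:8]=[N+:1]=[N-:5]`, with a chain of three nitrogens, N8, N1 and N5, the formal positive charge on the middle atom, N1, and the formal negative charge on the end atom, N5. Its partner is `[CH:6]#[C:7]Cc1ccccn1`, with C7 and C6 as the two alkyne carbons. The methylene carbon at C7 is attached to the pyridine ring at the ring carbon next to the ring nitrogen. Which atom meets which? Two bonds form: N8-C7, between the two atoms that bear the methylene groups, and N5-C6, between the bare end of the azide and the hydrogen-bearing end of the alkyne. And what do you get? In `N#CC[n:8]1[n:1][n:5][cH:6][c:7]1Cc1ccccn1`, N8, N1, N5, C6 and C7 make up a five-membered ring, and the formal charges are gone. N1-N5, drawn double in the azide, and C7-C6, drawn triple in the alkyne, are now bonds of that ring. The structures are the gas-phase ones throughout, and a solvent model is laid on them in single-point calculations; the level is B3LYP-D3(BJ)/def2-SVP throughout, and the kind of energy is electronic; the zero of every barrier is the separated molecules. For this step a barrier of 8.3 kcal/mol in the gas phase stands beside one of 11.6 kcal/mol in a conductor-like polarizable continuum model of acetonitrile: a change of +3.3 kcal/mol. Among the steps counted for the class, 486 in all, the barrier shifts by a median of +2.0 kcal/mol, in eight of ten steps by +1.0 kcal/mol to +3.1 kcal/mol; this step is one of the counted; it lies above that span. Should a further step of the class come up, the class's rule gives that step's barrier in the conductor-like model of acetonitrile as the one in the gas phase plus 2.0 kcal/mol, plus or minus 1.1 kcal/mol (so far does the span reach from its median); that margin is on the change of medium alone; with 1.1 kcal/mol of margin on 2.0 kcal/mol, eight cases of ten share the sign of the shift, while its size runs from +1.0 kcal/mol to +3.1 kcal/mol. For the step at hand, 8.3 kcal/mol plus 2.0 kcal/mol gives 10.3 kcal/mol; the calculation in the conductor-like model of acetonitrile gives 11.6 kcal/mol; the gap, 1.3 kcal/mol, lies outside the margin; had nothing been added, 3.3 kcal/mol would lie between the two. With the geometries unchanged, a better level, ωB97M-V/def2-TZVP, gives this step a gas-phase barrier of 15.5 kcal/mol.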